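`C=C/[CH:9]=[N+:2](/C)[CH2-:8].COC[C:1]#[CH:5]`

I begin with the ring. Five atoms carry the change, and I name them as I walk round it: C9, N2, C8, C5, C1. Three of them belong to the ylide, `C=C/[CH:9]=[N+:2](/C)[CH2-:8]`. C9 carries the vinyl group and one hydrogen. It is drawn double to N2, which holds the positive charge and a methyl group. N2 is also bonded to C8, a methylene end with the negative charge. The other two atoms belong to the alkyne, `COC[C:1]#[CH:5]`. C1 and C5 share a triple bond. C1 carries the methoxymethyl group, and C5 carries one hydrogen.

Now the whole step as drawn: `C=C/[CH:9]=[N+:2](/C)[CH2-:8].COC[C:1]#[CH:5]>>C=C[C@@H:9]1[N:2](C)[CH2:8][CH:5]=[C:1]1COC`. As drawn, from left to right, this step is a 1,3-dipolar cycloaddition of an azomethine ylide to an alkyne.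

I read the right side of the drawing. The five atoms close one ring, and N2 keeps its methyl group. Two bonds form: C9-C1 and C8-C5. No bond breaks in the drawing. C9-N2 is drawn double on the left and single on the right. C1-C5 is drawn triple on the left and double on the right. The methoxymethyl group stays on C1. C8 keeps two hydrogens and is bonded to N2 and C5. C9 carries four different groups: N2, C1, the vinyl group and a hydrogen. Both formal charges are gone. That much the drawings give me, and I commit to it.

I turn to the path and fix my terms. Unless something else is named, an energy here is an electronic energy at B3LYP-D3(BJ)/def2-SVP in the gas phase and a barrier is counted from the complex of the two partners. Bond orders are Wiberg bond orders in the IAO basis. The path runs in one stage.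

Where does the transition state lie? 23% of the stretch of the path in which the bonds change lies before the transition state. I watch C9 with C1, and C8 with C5: once 23% of the stretch of the path in which the bonds change lies behind, the electronic energy at B3LYP-D3(BJ)/def2-SVP in the gas phase has come to 4.0 kcal/mol above the complex of the two partners; C9-C1 measures 2.65 Å (bond order 0.15), C8-C5 measures 2.34 Å (0.26).

How far have the bond changes come there? Judged by how far the bond changes have come at the transition state, 19% on average (under 40% early, over 60% late), the transition state is early; the per cent of the stretch says where it lies on the way, which is another measure.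

How high is the barrier? The climb comes out as a 4.0 kcal/mol barrier at B3LYP-D3(BJ)/def2-SVP in the gas phase, in electronic energy, above the complex of the two partners. Right beside it stands a 5.2 kcal/mol barrier at ωB97M-V/def2-TZVP//B3LYP-D3(BJ)/def2-SVP in the gas phase, in electronic energy, above the complex of the two partners.

I return to C9-C1 and C8-C5: once 99% of the stretch of the path in which the bonds change lies behind, the electronic energy at B3LYP-D3(BJ)/def2-SVP in the gas phase has come to 55.5 kcal/mol below the complex of the two partners; C9-C1 measures 1.62 Å (bond order 0.91), C8-C5 measures 1.54 Å (0.99). The point at 99% of that stretch is not the path's end: its energy stands 16.1 kcal/mol above the minimum at the product end of the path. Over the whole step the calculation gives a -71.6 kcal/mol reaction energy at B3LYP-D3(BJ)/def2-SVP in the gas phase, in electronic energy, between the minima at the two ends of the path.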